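Four bonds have to change in `O=[S:3]1CCC1.Fc1c(F)c(F)c([C:6](=[O:9])[O:7][OH:2])c(F)c1F>>O=[S:3]1(=[O:2])CCC1.Fc1c(F)c(F)c([C:6]([OH:9])=[O:7])c(F)c1F`: S3-O2 and H2-O9 form, and O2-H2 and O2-O7 break. Take the two molecules in turn, and keep the labels in front of you. The sulfoxide `O=[S:3]1CCC1` is a four-membered ring of one sulfur and three carbons, with one oxygen on the sulfur. In the labelled drawing that sulfur is S3. The peracid `[O:9]=[C:6]([O:7][OH:2])c1c(F)c(F)c(F)c(F)c1F` carries five fluorine atoms on its benzene ring. Follow its side chain outward from that ring: you reach C6, which holds O9 by a double bond and O7 by a single bond; O7 is joined to O2, and O2 carries H2.

Now read the other side of the arrow. S3 bears two oxygens there, and one of them is O2. H2 has gone to O9, and what remains of the peracid is the carboxylic acid `[O:7]=[C:6]([OH:9])c1c(F)c(F)c(F)c(F)c1F`. On C6 the two oxygens trade roles as drawn: O7-C6 rises to a double bond and C6-O9 drops to a single bond. Three atoms are worth your attention: S3, O2 and H2.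

As drawn, from left to right, this step is an oxidation of a sulfoxide to a sulfone by a peracid. The barrier is computed for the neutral sulfoxide and the neutral peracid in the gas phase, so it gives no rate, and this step alone does not show how a sulfoxide compares with its sulfide.

Now walk along the path with me. Unless something else is named, barriers are counted from the complex of the two partners and given in electronic energy, in the gas phase, at B3LYP-D3(BJ)/def2-SVP. Charges are IAO charges and bond orders are Wiberg bond orders in the IAO basis. Put your finger on O2 and look at S3-O2 and O2-O7 here: once 26% of the stretch of the path in which the bonds change lies behind, the electronic energy at B3LYP-D3(BJ)/def2-SVP in the gas phase has come to 11.1 kcal/mol above the complex of the two partners; S3-O2 measures 2.17 Å (bond order 0.30), H2-O9 measures 1.79 Å (0.09), O2-H2 measures 0.99 Å (0.76), O2-O7 measures 1.76 Å (0.56).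

Where does the transition state lie? The transition state comes at 28% of the stretch of the path in which the bonds change. What does it take to get there? The calculation gives an 11.1 kcal/mol barrier above the complex of the two partners, in electronic energy at B3LYP-D3(BJ)/def2-SVP in the gas phase. Beside that barrier stands a 19.8 kcal/mol barrier above the complex of the two partners, in electronic energy at ωB97M-V/def2-TZVP//B3LYP-D3(BJ)/def2-SVP in the gas phase.

How far have the bonds come at that saddle point? At the transition state the four forming and breaking bonds stand, on average, at 21% of their change in bond order; under 40% counts as early and over 60% as late, so it is early; the per cent of the stretch measures something else, the place on the way. How does O2-O7 stand against S3-O2 and O2-H2 there? O2-O7 is further along than S3-O2 at the transition state. O2-O7 is further along than O2-H2 at the transition state.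

And do the bonds change together or one after the other? Along the path S3-O2 lags behind O2-O7. Along the path S3-O2 changes before H2-O9, and along the path H2-O9 and O2-H2 change together. Along the path the bonds change in one stage. When do the two bonds at O2 move? O2-O7 has made half of its change by 31% of the stretch of the path in which the bonds change, and S3-O2 has made half of its change by 52% of that stretch. Now H2: O2-H2 has made half of its change by 90% of that stretch, and H2-O9 has made half of its change by 89% of that stretch.

Go on to S3-O2 and O2-H2 once more, and add H2-O9: once 51% of the stretch of the path in which the bonds change lies behind, the electronic energy at B3LYP-D3(BJ)/def2-SVP in the gas phase has come to 7.2 kcal/mol above the complex of the two partners; S3-O2 measures 1.92 Å (bond order 0.55), H2-O9 measures 1.72 Å (0.14), O2-H2 measures 1.02 Å (0.72), O2-O7 measures 2.02 Å (0.27). The path goes on beyond the point at 51% of that stretch: the energy there is still 71.1 kcal/mol above the minimum at the product end of the path. The step comes to a -63.9 kcal/mol reaction energy between the minima at the two ends of the path, in electronic energy at B3LYP-D3(BJ)/def2-SVP in the gas phase. A basis as small as def2-SVP describes oxidised sulfur poorly. On the same geometries the more reliable ωB97M-V/def2-TZVP gives this step a reaction energy of -79.9 kcal/mol.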